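Take the step as drawn, `C/[CH:7]=[CH:1]/[CH:2]=[CH:4]/C=O.FC[CH:6]=[O:8]>>C[C@H:7]1[CH:1]=[CH:2][C@@H:4](C=O)[O:8][C@@H:6]1CF`: C7 carries a methyl group, C4 carries the formyl group, and C6, the carbonyl carbon of the aldehyde, carries the fluoromethyl group, with O8 as its carbonyl oxygen. The inner atoms C1 and C2 bear hydrogen alone.

The step drawn here, read from left to right, is a hetero-Diels-Alder reaction of a diene with a heterodienophile.

The drawing shows two new bonds: C7-C6 forms and C4-O8 forms. The drawn product holds a six-membered ring of C7, C1, C2, C4, O8 and C6, with each of the three groups still on its original atom. C7-C1 drops to a single bond, C2-C4 drops to a single bond, C6-O8 drops to a single bond, and C1-C2 rises to a double bond.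

The structures alone put no number on this step. How high does its saddle point stand above the separated molecules? And how far does that number differ when other levels are applied to the same structures?

The level is B3LYP-D3(BJ)/def2-SVP in the gas phase, the energies are given in electronic energy and a barrier is counted from the separated molecules, unless something else is named. The saddle point and the minima on both sides were optimised at B3LYP-D3(BJ)/def2-SVP, and every other level here is a single point on those structures. At the saddle point the reacting atoms form a ring of six atoms, and the shape is exo, with the formyl group on C4 turned s-trans to the reacting double bond beside it.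

For the optimised structures, the calculation finds a 23.7 kcal/mol barrier in electronic energy above the separated molecules at B3LYP-D3(BJ)/def2-SVP in the gas phase. The single point with another basis set yields a 23.5 kcal/mol barrier in electronic energy above the separated molecules at B3LYP-D3(BJ)/6-31G(d)//B3LYP-D3(BJ)/def2-SVP in the gas phase. The last single point, with another functional and another basis set, yields a 29.7 kcal/mol barrier in electronic energy above the separated molecules at ωB97M-V/def2-TZVP//B3LYP-D3(BJ)/def2-SVP in the gas phase.

Now the two sides of the reaction, product against reactants, in the same order. The optimised minima themselves have a reaction energy that comes to -20.5 kcal/mol in electronic energy between the separate, relaxed molecules of the two sides at B3LYP-D3(BJ)/def2-SVP in the gas phase. The single point with the other basis set has a reaction energy that comes to -19.7 kcal/mol in electronic energy between the separate, relaxed molecules of the two sides at B3LYP-D3(BJ)/6-31G(d)//B3LYP-D3(BJ)/def2-SVP in the gas phase. The last single point arrives at a reaction energy that comes to -22.2 kcal/mol in electronic energy between the separate, relaxed molecules of the two sides at ωB97M-V/def2-TZVP//B3LYP-D3(BJ)/def2-SVP in the gas phase.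

How far does each single-point barrier stand from the number at the geometry's own level? Set against B3LYP-D3(BJ)/def2-SVP, B3LYP-D3(BJ)/6-31G(d)//B3LYP-D3(BJ)/def2-SVP moves the barrier, counted from the separated molecules, by 0.2 kcal/mol: the two values count as about the same; both barriers are in electronic energy in the gas phase. For the last of the single points, set against B3LYP-D3(BJ)/def2-SVP, ωB97M-V/def2-TZVP//B3LYP-D3(BJ)/def2-SVP raises the barrier, counted from the separated molecules, by 6.0 kcal/mol; both barriers are in electronic energy in the gas phase.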